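`C[CH:5](C)[C:1]([N:9]1[CH2:8][CH2:7][CH:3]([CH2:4]C(=O)Nc2cc(F)c(cc2)OC(F)(F)F)[CH2:2][CH2:6]1)=O`

The part that moves is the ring C6-C2-C3-C7-C8-N9 in this molecule: `C[CH:5](C)[C:1]([N:9]1[CH2:8][CH2:7][CH:3]([CH2:4]C(=O)Nc2cc(F)c(cc2)OC(F)(F)F)[CH2:2][CH2:6]1)=O`. Read from the drawing, N9 carries the carbonyl carbon C1, and C1 carries an isopropyl group through C5. C3 carries C4, the methylene of an acetamide arm that ends in an aromatic ring bearing fluorine and a trifluoromethoxy group. The motion is a piperidine ring moving out of its chair. The question asks for the energy profile of that ring from its starting minimum to the next minimum along the path. Both energies and geometries were obtained with OrbMol v2 (a neural network potential). From the chair the ring moves to a twist-boat. C4 on C3 is equatorial in the starting chair.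

The forecaster began at the amide nitrogen N9, reasoning that its lone pair was delocalised into the carbonyl at C1, which flattened the ring there and loosened the torsions around N9, so it took the all-carbon ring as its reference and trimmed both that ring's barrier and its twist-boat energy a little. It judged that the acetamide arm on C3 could stay pseudo-equatorial in the twist-boat and add little strain as long as it avoided a flagpole-like position, leaving only a small gauche cost as the C2-C3 and C3-C7 torsions passed through eclipsing. It thought the isopropyl group on C1 would stay in the amide plane beside C6 and C8, its crowding against those ring methylene groups barely changed and perhaps eased a little by twisting. It expected the amide conjugation to persist, with only slight pyramidalisation at N9. It noted that the hydrogen on the arm's amide could in principle approach the oxygen on C1, but that oxygen pointed outward, so it ruled out any useful transannular hydrogen bond stabilising the end form. It therefore forecast a barrier a little under the carbocyclic value and an end form clearly uphill from the chair.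

The potential mimics ωB97M-V in def2-TZVPD. The answer now turns from the forecast to the computed path. Counting starts at the starting minimum, with gas-phase electronic energy. What is the barrier? The computation gives a 7.6 kcal/mol barrier. The path started from one initial conformer. For the barrier the guess stood at 9.8 kcal/mol, 2.2 kcal/mol too high. The step ends 5.0 kcal/mol above its start. For end minus start the forecast stood at 4.6 kcal/mol, 0.4 kcal/mol too low. The twist-boat then faces a barrier of 2.6 kcal/mol for the way back.

What happens to the ring and to the amide along the path? At the saddle point the total pucker of the ring comes to 0.61 Å; it is 0.56 Å in the chair and 0.76 Å in the twist-boat. At the saddle point the angle sum at N9 comes to 360°; it is about 360° in the chair and about 360° in the twist-boat. The departure from flat about C1-N9 is about 5° in the transition structure. The step stops before the other chair, which was not computed.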